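The 1,3-dioxolan-2-yl member: `C/[C:4](C1OCCO1)=[S+:7]\[O-:2].FC(F)(F)[C:5]#[CH:1]>>C[C@@:4]1(C2OCCO2)[S:7][O:2][CH:1]=[C:5]1C(F)(F)F`. The 3-cyanophenyl member: `C/[C:4](c1cccc(C#N)c1)=[S+:7]\[O-:2].FC(F)(F)[C:5]#[CH:1]>>C[C@@:4]1(c2cccc(C#N)c2)[S:7][O:2][CH:1]=[C:5]1C(F)(F)F`. As drawn, from left to right, either reaction is a 1,3-dipolar cycloaddition of a sulfine (a thiocarbonyl oxide) to an alkyne.

The two reactions differ at one place, the group on C4: a 1,3-dioxolan-2-yl ring in the 1,3-dioxolan-2-yl member, a 3-cyanophenyl ring in the 3-cyanophenyl member. The 1,3-dioxolan-2-yl group is a saturated five-membered ring with two oxygens, joined to C4 through the carbon that lies between those oxygens. The 3-cyanophenyl group is a benzene ring joined directly to C4, with its cyano group meta to that junction. C4 is itself a reacting atom, and it gains a bond. In each sulfine, C4 also bears a methyl group and is double-bonded to S7, which carries the formal positive charge; S7 is bonded to O2, which carries the formal negative charge. The partner in both members is the same terminal alkyne: C1 bears hydrogen, C5 bears a trifluoromethyl group, and C5-C1 is a triple bond. Two bonds form, C4-C5 and O2-C1, and neither member has a drawn bond that breaks. C4-S7 drops to a single bond, and C5-C1 becomes a double bond. Each product holds a five-membered ring of C4, S7, O2, C1 and C5, with neutral sulfur and oxygen adjacent. C4 is now a saturated stereocentre carrying the methyl group, the varied group, S7 and C5; the trifluoromethyl group stays on C5 and the hydrogen on C1.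

Either member's barrier starts from the separated molecules; the geometries come from B3LYP-D3(BJ)/def2-SVP for both kinds of energy, the harmonic frequencies from the same level; the numbers compared are barriers at B3LYP-D3(BJ)/def2-SVP in the gas phase; at 1.0 kcal/mol or less a gap counts as too close to call; zero-point-corrected means that the zero-point energy of the harmonic vibrations is added to the electronic energy. The 1,3-dioxolan-2-yl member comes to a barrier of 8.7 kcal/mol in electronic energy, the 3-cyanophenyl member to one of 6.8 kcal/mol: the two lie 1.9 kcal/mol apart, and the 3-cyanophenyl member has the lower barrier. For the 1,3-dioxolan-2-yl member the barrier in the zero-point-corrected energy is 9.9 kcal/mol, for the 3-cyanophenyl member it is 7.9 kcal/mol: the two lie 2.0 kcal/mol apart, and the 3-cyanophenyl member has the lower barrier. Going from electronic energy to the zero-point-corrected energy, the barrier of the 1,3-dioxolan-2-yl member moves by +1.2 kcal/mol, that of the 3-cyanophenyl member by +1.1 kcal/mol; taken as the 3-cyanophenyl member's barrier less the 1,3-dioxolan-2-yl member's, the gap is -1.9 kcal/mol in electronic energy and -2.0 kcal/mol in the zero-point-corrected energy, a move of 0.1 kcal/mol. Among 562 counted pairs that 457 reactions of the class form, the same change of the kind of energy moves a barrier by 1.0 kcal/mol in the median and a pair's gap by 0.1 kcal/mol, sizes without sign; eight of ten gaps move by 0.3 kcal/mol or less; where the gap is called in electronic energy, in 276 pairs, the order holds in the zero-point-corrected energy in 256, turns in none and is too close to call in 20; this pair is among those counted. When a further pair of the class is taken up, the gap in electronic energy stands for the gap in the zero-point-corrected energy, give or take 0.3 kcal/mol in eight cases of ten; a barrier by itself moves by 1.0 kcal/mol in the median, at least twice as far as a gap (0.1 kcal/mol); how true the harmonic treatment is lies outside these numbers. This pair's gap moves by 0.1 kcal/mol, within the allowance of 0.3 kcal/mol; and the order stands: the lower barrier is the 3-cyanophenyl member's in electronic energy and in the zero-point-corrected energy.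

How often such an estimate holds was counted on some computed cases of the class; for further cases it may hold less often.

A basis as small as def2-SVP describes oxidised sulfur poorly. The electronic barriers are better taken from ωB97M-V/def2-TZVP, which on the same geometries gives 19.8 kcal/mol for the 1,3-dioxolan-2-yl member and 17.4 kcal/mol for the 3-cyanophenyl member.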